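Student: For this step, `CC[C:2](=[O:3])/[CH:6]=[C:4](/C)[O:8][C:5](=O)OC(C)C>>CC/[C:2]([O:3][C:5](=O)OC(C)C)=[CH:6]/[C:4](C)=[O:8]`, how far along its path does the saddle point lie, and does the step go with its class?

Tutor: Let us begin with the left-hand structure and read off what sits on each reacting atom. C2 carries an ethyl group, is doubly bonded to O3, and has its third bond to C6. C6 bears one hydrogen and stands between C2 and C4. C4 carries a methyl group, is doubly bonded to C6 and is singly bonded to O8. O8 links C4 to C5. C5 is the carbonyl carbon of the acyl group: besides O8, it holds a doubly bonded oxygen and a second single-bonded oxygen, and that second oxygen bears an isopropyl group. The step drawn here, read from left to right, is a 1,5-shift of an acyl group between the two oxygens of an enol ester of a 1,3-dicarbonyl compound.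

Now follow the atoms across the arrow. C5 starts out on O8 and ends up on O3, and it keeps its doubly bonded oxygen and its isopropoxy group throughout. At C5, then, O3-C5 forms and O8-C5 breaks. One bond forms and one bond breaks, and both belong to the same carbon.

The chain that connects the two oxygens runs O3, C2, C6, C4, O8, and its bonds are redrawn in the same step. C2-C6 rises to a double bond. C4-O8 rises to a double bond. O3-C2 drops to a single bond. C6-C4 drops to a single bond. The ethyl group stays on C2, the methyl group stays on C4, and the hydrogen stays on C6.

Read the right-hand structure in the same way. C4 is now a ketone carbon, with O8 doubly bonded to it and with its methyl group beside it. C2 now carries the ethyl group, O3 and a double bond to C6, and O3 bears the acyl group. So the product is again an enol ester of the same carbon chain. In the reactant the acyl group sits on the oxygen of the carbon with the methyl group, and in the product it sits on the oxygen of the carbon with the ethyl group.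

Energies are electronic, at B3LYP-D3(BJ)/def2-SVP in the gas phase, counted from the minimum at the reactant end of the path; how far a bond has come means the share made of its change in Wiberg bond order between the path's two ends. 15.7 kcal/mol up to the saddle point, +0.5 kcal/mol from end to end of the path. The saddle point in numbers: O3-C5 1.75 Å (bond order 0.45) and O8-C5 1.74 Å (bond order 0.45). At the saddle point the two forming and breaking bonds have come 50% of their way on the mean; its class, 73 steps computed alike, has a median of 50%, with eight of ten from 49% to 51%: this step lies at that median. Halved at the median of their reaction energies, +0.3 kcal/mol, these steps show a median of 50% at the saddle points of the half with the lower reaction energies and of 51% in the other half: within a point of each other: in this class the two halves do not part; this step is of the half with the higher reaction energies. Its class beside two others computed alike, in the order of their median reaction energies; each gives that median and the median of how far the bonds have come at the saddle points: 118 steps of the kind a 1,3-dipolar cycloaddition of a nitrile oxide to an alkyne: -76.2 kcal/mol, 18%; 120 steps of the kind a propargyl Claisen-type [3,3]-sigmatropic rearrangement to an allene: -24.9 kcal/mol, 38%; this step's own class, 73 steps: +0.3 kcal/mol, 50%. A next step of this step's class has one point to allow for around the class's median: eight of ten or more of its steps keep within that.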